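In the reaction `C[C:6](=[O:5])[C:4](C(F)(F)F)=[C:2]=[O:7].C[C:9]#[CH:8]>>C[c:6]1[o:5][c:9](C)[cH:8][c:2](=[O:7])[c:4]1C(F)(F)F`, the trifluoromethyl group sits on C4, which stands between the ketene carbon C2 and the carbonyl carbon C6. C6 also bears a methyl group and the oxygen O5, and C2 bears the oxygen O7. On the alkyne, C9 bears a methyl group and C8 a hydrogen. As drawn, from left to right, this step is a [4+2] cycloaddition of an alpha-oxoketene with an alkyne to a 4H-pyran-4-one. The new bonds are O5-C9 and C2-C8. The product holds a six-membered ring. O7 stays outside that ring as a carbonyl oxygen.

The forecaster pictured the chain from O5 through C6 and C4 to C2 as the four-atom component, with C8 and C9 as the two-atom partner. The forecaster reasoned that the trifluoromethyl group on C4 would pull electron density away from C2 and make it the eager electrophilic end. The forecaster argued that C8 would be the nucleophilic end of the alkyne, since bonding there would leave positive character at C9 beside its methyl group. C2-C8 should therefore change before O5-C9. O5 was thought to be a weak nucleophile that would close the ring only as charge built up at C9. The forecaster expected a single concerted passage, with one transition state and no intermediate. The forecaster thought the new conjugated ring and the loss of the cumulated ketene would make the step strongly downhill. The transition state should then lie early, toward the reactant side. The forecaster judged the alkyne a less willing partner than an alkene, and it thought the trifluoromethyl group and the reactive ketene would hold the barrier down.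

From here on, energies are given in electronic energy at B3LYP-D3(BJ)/def2-SVP in the gas phase, unless something else is named, and a barrier is counted from the complex of the two partners. By bond order is meant the Wiberg bond order in the IAO basis. The atoms to watch along the path are C2, C8, O5 and C9. At 25% of the stretch of the path in which the bonds change the electronic energy at B3LYP-D3(BJ)/def2-SVP in the gas phase is 18.2 kcal/mol above the complex of the two partners, with O5-C9 at 2.40 Å (bond order 0.07), C2-C8 at 2.08 Å (0.30).

Where does the transition state lie? The transition state comes at 31% of the stretch of the path in which the bonds change. The blind forecast that the transition state would be early holds: the two forming bonds have made 23% of their change in bond order at the transition state, on average: by that measure (under 40% early, over 60% late) it is early; where it lies on the way, in per cent of the stretch, is another measure.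

How high is the barrier? The calculation gives a 24.0 kcal/mol barrier in electronic energy above the complex of the two partners at ωB97M-V/def2-TZVP//B3LYP-D3(BJ)/def2-SVP in the gas phase. The path itself has an 18.7 kcal/mol barrier in electronic energy above the complex of the two partners at B3LYP-D3(BJ)/def2-SVP in the gas phase. The blind forecast of 22.0 kcal/mol for the barrier in electronic energy above the complex of the two partners at B3LYP-D3(BJ)/def2-SVP in the gas phase came out 3.3 kcal/mol too high.

Do the bonds change together or one after the other? The blind forecast that C2-C8 would change before O5-C9 along the path holds: along the path C2-C8 changes before O5-C9. C2-C8 is half changed at 39% of the stretch of the path in which the bonds change, and O5-C9 is half changed at 64% of that stretch. The blind forecast that the path would run in one stage holds: along the path the bonds change in one stage.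

The bond to watch next is O5-C9. At 75% of the stretch of the path in which the bonds change the electronic energy at B3LYP-D3(BJ)/def2-SVP in the gas phase is 8.9 kcal/mol below the complex of the two partners, with O5-C9 at 1.82 Å (bond order 0.68), C2-C8 at 1.54 Å (0.94). At 75% of that stretch the path is not yet at its end: the energy there lies 47.3 kcal/mol above the minimum at the product end of the path. The step has a -56.2 kcal/mol reaction energy in electronic energy between the minima at the two ends of the path at B3LYP-D3(BJ)/def2-SVP in the gas phase.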